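As drawn, the two partners are `[CH:8]#[N+:4][NH-:1]` and `[CH2:7]=[C:6](C)NC(C)=O`. In the first, C8 is a terminal carbon that bears one hydrogen, N4 carries the formal positive charge, and N1, with one hydrogen, carries the formal negative charge. In the second, C6 bears a methyl group and the nitrogen of an acetamido group, and C7 is an unsubstituted methylene end. The product `CC(=O)N[C@:6]1(C)[CH:8]=[N:4][NH:1][CH2:7]1` is a five-membered ring. C8-C6 forms and N1-C7 forms in the same step, C8-N4 drops from a triple to a double bond, and C6-C7 drops to a single bond. C6 ends with four substituents other than hydrogen.

The forecaster reasoned that the amide nitrogen pushes density toward C7, and it reasoned that C6 is left as the poorer and more loaded end. It thought C8 to be the electrophilic terminus of the three-atom partner and N1 the nucleophilic one. To the forecaster the natural pairing would join C7 with C8. The pairing drawn was therefore expected to cost something extra over a plain alkene. The forecaster judged that the unsubstituted three-atom partner would still be very reactive. For the reaction energy the forecaster argued that two pi bonds would be exchanged for two sigma bonds and that the charge separation would vanish. It expected the new fully substituted carbon and the lost conjugation of the amide with the alkene to take a part of that release back.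

A word on convention comes before any value: what follows is electronic energy at ωB97M-V/def2-TZVP on geometries from B3LYP-D3(BJ)/def2-SVP in the gas phase wherever nothing else is named, with each barrier counted from the separated molecules. For the saddle point the calculation gives a 10.2 kcal/mol barrier in electronic energy above the separated molecules at ωB97M-V/def2-TZVP//B3LYP-D3(BJ)/def2-SVP in the gas phase. On this quantity, the blind forecast of 12.0 kcal/mol for the barrier in electronic energy above the separated molecules at ωB97M-V/def2-TZVP//B3LYP-D3(BJ)/def2-SVP in the gas phase came out 1.8 kcal/mol too high, which counts as a hit. The blind forecast of -52.0 kcal/mol for the reaction energy in electronic energy between the separate, relaxed molecules of the two sides at ωB97M-V/def2-TZVP//B3LYP-D3(BJ)/def2-SVP in the gas phase came out 12.9 kcal/mol too high.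

The same saddle point can be quoted in other kinds of energy. With vibrations included, going from electronic energy to electronic energy with zero-point energy at B3LYP-D3(BJ)/def2-SVP in the gas phase raises the barrier, counted from the separated molecules, by 1.2 kcal/mol. Going from electronic energy to enthalpy at B3LYP-D3(BJ)/def2-SVP in the gas phase moves the barrier, counted from the separated molecules, by 0.4 kcal/mol, which counts as about the same. With the entropy term in place the same climb appears as a 23.9 kcal/mol barrier in free energy (low modes after Grimme, 1 atm) above the separated molecules at ωB97M-V/def2-TZVP//B3LYP-D3(BJ)/def2-SVP in the gas phase. The standard state of a free energy fixes the concentration or pressure at which each species is counted, and for two molecules that become one the choice changes the value. At the other standard state the result is a 22.0 kcal/mol barrier in free energy (low modes after Grimme, 1 M) above the separated molecules at ωB97M-V/def2-TZVP//B3LYP-D3(BJ)/def2-SVP in the gas phase.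

There remains the starting point of the count. The two partners form a complex ahead of the saddle point, and from there the optimised structures yield a 16.3 kcal/mol barrier in electronic energy above the complex of the two partners at ωB97M-V/def2-TZVP//B3LYP-D3(BJ)/def2-SVP in the gas phase.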